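Which bonds have to be made and broken in `C1CC([C@@H:8]2[CH:7]=[CH:3][CH2:6]2)C1>>C1CC(/[CH:8]=[CH:7]/[CH:3]=[CH2:6])C1`?

As drawn, from left to right, this step is an electrocyclic ring opening of a cyclobutene.

What does the reactant hold? Its ring has four carbons, C8, C7, C3 and C6, and C8-C6 is the bond between the two saturated carbons of that ring. C7 and C3 are the alkene carbons, joined by the one double bond of the ring. C6 is a methylene. C8 is a stereocentre: it bears one hydrogen and a cyclobutyl group, a saturated ring of four carbons of its own.

Which bond is lost? C8-C6 breaks. No bond forms between carbons that stand apart in the reactant, so the ring opens and nothing new closes.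

What becomes of the other three ring bonds? C8-C7 rises to a double bond. C3-C6 rises to a double bond. C7-C3 drops to a single bond. The four carbons stay linked in the sequence C8, C7, C3, C6.

Does anything else change? No hydrogen changes its carbon: C8, C7 and C3 each hold one on both sides of the arrow, and C6 holds two. The cyclobutyl group stays on C8, and its ring stands intact on both sides.

What is new in the product? It is an open chain with two double bonds, joined through C7-C3. C6 is now a terminal methylene, and C8 is a stereocentre no longer: it is an alkene carbon, and its double bond is drawn trans.

Barriers from the reactant at its lowest located minimum, in electronic energy, in the gas phase, on geometries optimised at B3LYP-D3(BJ)/def2-SVP. 35.0 kcal/mol at M06-2X/def2-TZVP, 35.3 kcal/mol at ωB97M-V/def2-TZVP: this step's barrier moves by +0.3 kcal/mol between the two. Of its class 208 steps are computed alike: for them that move has a median of +0.3 kcal/mol, and eight of ten lie between 0.0 kcal/mol and +0.9 kcal/mol: this step lies inside that span. A small median move, +0.3 kcal/mol: on a next step of this class computed alike allow for 0.6 kcal/mol around the barrier at M06-2X/def2-TZVP with the median added: so near the sum came to the barrier at ωB97M-V/def2-TZVP in eight of ten or more of these steps. On this step itself 35.0 kcal/mol with the median added gives 35.3 kcal/mol, 0.0 kcal/mol from the 35.3 kcal/mol at ωB97M-V/def2-TZVP: within that allowance.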